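`OC/[C:9]([CH:11]=[CH2:8])=[CH:7]/[CH:5]=[CH:10]\[CH3:3]`

The chain runs over seven carbons, from C3 through C10, C5, C7, C9 and C11 to C8. At one end, C3 is a methyl carbon bonded to C10, and it carries the migrating hydrogen H3. At the other end, C8 is a methylene end bonded to C11. A hydroxymethyl group sits on C9, the neighbour of C11. The step as drawn is `OC/[C:9]([CH:11]=[CH2:8])=[CH:7]/[CH:5]=[CH:10]\[CH3:3]>>OC[C:9](=[CH:11]/[CH3:8])/[CH:7]=[CH:5]\[CH:10]=[CH2:3]`. The step drawn here, read from left to right, is a [1,7]-sigmatropic hydrogen shift. The H3-C3 bond breaks and the H3-C8 bond forms. C3-C10, C5-C7 and C9-C11 each rise to a double bond, while C10-C5, C7-C9 and C11-C8 each drop to a single bond.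

From the structures one would expect H3 to travel antarafacially across a chain coiled into a helical loop. The forecaster judged that the drawn arrangement should already hold C3 and C8 close enough for this loop. The hydroxymethyl group on C9 was thought to be a spectator with slight effect on the barrier. The climb was expected to come from the twisting of the pi system out of full conjugation. The two ends should be close in energy, since each would be a linear conjugated triene with one terminal methyl and one terminal methylene. The forecaster reasoned that the product should lie slightly below the reactant, with some relief around the cis-disubstituted bond of the reactant.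

Barriers are counted from the reactant at its lowest located minimum; unless something else is named they are given in electronic energy, in the gas phase, at ωB97M-V/def2-TZVP//B3LYP-D3(BJ)/def2-SVP. For the bare saddle point the calculation gives a barrier of 28.4 kcal/mol in electronic energy above the reactant at its lowest located minimum at ωB97M-V/def2-TZVP//B3LYP-D3(BJ)/def2-SVP in the gas phase. The blind forecast of 25.0 kcal/mol for the barrier in electronic energy above the reactant at its lowest located minimum at ωB97M-V/def2-TZVP//B3LYP-D3(BJ)/def2-SVP in the gas phase was 3.4 kcal/mol too low. Counting the zero-point vibrations brings a barrier of 25.9 kcal/mol in electronic energy with zero-point energy above the reactant at its lowest located minimum at ωB97M-V/def2-TZVP//B3LYP-D3(BJ)/def2-SVP in the gas phase. Enthalpy comes next, with a barrier of 24.9 kcal/mol in enthalpy above the reactant at its lowest located minimum at ωB97M-V/def2-TZVP//B3LYP-D3(BJ)/def2-SVP in the gas phase.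

The free energy of activation is the difference in Gibbs free energy between the saddle point and the reactant, the quantity that enters the rate expression of transition-state theory. The harmonic treatment yields a barrier of 27.6 kcal/mol in free energy (harmonic, 1 atm) above the reactant at its lowest located minimum at ωB97M-V/def2-TZVP//B3LYP-D3(BJ)/def2-SVP in the gas phase. The molar standard state comes with a barrier of 27.6 kcal/mol in free energy (harmonic, 1 M) above the reactant at its lowest located minimum at ωB97M-V/def2-TZVP//B3LYP-D3(BJ)/def2-SVP in the gas phase. A separate treatment of the low modes yields a barrier of 27.4 kcal/mol in free energy (low modes after Grimme, 1 atm) above the reactant at its lowest located minimum at ωB97M-V/def2-TZVP//B3LYP-D3(BJ)/def2-SVP in the gas phase. Its molar counterpart is a barrier of 27.4 kcal/mol in free energy (low modes after Grimme, 1 M) above the reactant at its lowest located minimum at ωB97M-V/def2-TZVP//B3LYP-D3(BJ)/def2-SVP in the gas phase.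

The step leads on to the product. The path has a reaction energy in electronic energy between the minima at the two ends of the path at ωB97M-V/def2-TZVP//B3LYP-D3(BJ)/def2-SVP in the gas phase that comes to 0.2 kcal/mol. The calculation also reports a reaction energy in electronic energy between the minima at the two ends of the path at B3LYP-D3(BJ)/def2-SVP in the gas phase that comes to -0.5 kcal/mol. The two sides show a reaction energy in electronic energy between the separate, relaxed molecules of the two sides at ωB97M-V/def2-TZVP//B3LYP-D3(BJ)/def2-SVP in the gas phase that comes to 1.8 kcal/mol. The blind forecast of -1.0 kcal/mol for the reaction energy in electronic energy between the separate, relaxed molecules of the two sides at ωB97M-V/def2-TZVP//B3LYP-D3(BJ)/def2-SVP in the gas phase was 2.8 kcal/mol too low.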